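Both reactions start from the same molecule, `O=C=CC(=O)C1CCC1`, and both close a ring through the same atoms. I write the methyl case out in full: `C1CC([C:1]([CH:3]=[C:4]=[O:10])=[O:6])C1.C[CH:8]=[O:7]>>C[C@H:8]1[O:6][C:1](C2CCC2)=[CH:3][C:4](=[O:10])[O:7]1`. I read it atom by atom. O6 is the oxygen on C1. C4 is the end carbon of the chain, double-bonded to O10. C8 and O7 are the carbon and oxygen of the aldehyde. Two bonds form: O6-C8 and C4-O7. C1-C3 rises to a double bond. O6-C1, C3-C4 and C8-O7 each drop to a single bond.

Now the one change. In one reaction the aldehyde is `C[CH:8]=[O:7]`, in the other it is `[O:7]=[CH:8]C(F)(F)F`. A methyl group gives way to a trifluoromethyl group, and nothing else differs. The group stands on C8. C8 is itself an atom that gains a bond, O6-C8. The other new bond, C4-O7, starts at O7, the neighbour of C8. I have three questions. What happens to the barrier? How far has each new bond come at the transition state? Where does the step end?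

I need energies now. Energies are given in electronic energy at ωB97M-V/def2-TZVP//B3LYP-D3(BJ)/def2-SVP in the gas phase, unless something else is named, and a barrier is counted from the separated molecules. Setting the two members side by side, going from the trifluoromethyl member to the methyl member raises the barrier in electronic energy above the separated molecules at ωB97M-V/def2-TZVP//B3LYP-D3(BJ)/def2-SVP in the gas phase by 3.3 kcal/mol, from 0.9 kcal/mol to 4.2 kcal/mol.

Next I look at the transition states, one bond at a time. The bond orders are of Wiberg's kind, in the IAO basis, at B3LYP-D3(BJ)/def2-SVP. The transition state is early in both members. I start with O6-C8, the bond that ends on the carbon carrying the group. How far has it come? The calculation finds that the share of its change in bond order that O6-C8 has made at the transition state of the methyl member, 11%, is smaller than that at the transition state of the trifluoromethyl member, 26%. Then C4-O7, at the neighbouring oxygen. Here the share of its change in bond order that C4-O7 has made at the transition state of the trifluoromethyl member, 17%, and that at the transition state of the methyl member, 19%, are about the same. Now I take the two forming bonds as a pair. The mean share of their change in bond order that the two forming bonds have made at the transition state of the methyl member, 15%, is smaller than that at the transition state of the trifluoromethyl member, 22%. How evenly do they change? The two transition states carry a synchronicity of 0.75 at the transition state of the methyl member and a synchronicity of 0.80 at the transition state of the trifluoromethyl member.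

Where does the step end? At the ring products, `C[C@@H]1OC(=O)C=C(C2CCC2)O1` for methyl and `O=C1C=C(C2CCC2)O[C@@H](C(F)(F)F)O1` for trifluoromethyl. Between these two, the reaction energy in electronic energy between the separate, relaxed molecules of the two sides at ωB97M-V/def2-TZVP//B3LYP-D3(BJ)/def2-SVP in the gas phase for the trifluoromethyl member, -34.2 kcal/mol, is lower than that for the methyl member, -32.5 kcal/mol. I also have a second pair of barriers, and the barrier in electronic energy above the separated molecules at B3LYP-D3(BJ)/def2-SVP in the gas phase for the trifluoromethyl member, -5.0 kcal/mol, is lower than that for the methyl member, -0.7 kcal/mol.

Does the share of its change in bond order that O6-C8 has made go along with the barrier here?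

In this pair the lower barrier in electronic energy above the separated molecules at ωB97M-V/def2-TZVP//B3LYP-D3(BJ)/def2-SVP in the gas phase goes with the larger share of its change in bond order that O6-C8 has made at the transition state.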